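In `CC(=O)[CH:2]=[N+:7]=[N-:5].C[N:3]=[CH2:6]>>CC(=O)[C@H:2]1[N:7]=[N:5][N:3](C)[CH2:6]1`, two bonds have to be made, C2-C6 and N5-N3, and the drawing shows no bond lost outright. The step drawn here, read from left to right, is a 1,3-dipolar cycloaddition of a diazo compound to an imine. Partner A is `CC(=O)[CH:2]=[N+:7]=[N-:5]`, which bears C2, N5 and N7, and partner B is `[CH2:6]=[N:3]C`, which bears N3 and C6. On partner A, C2 carries a hydrogen and an acetyl group, and N7 stands between C2 and N5. On partner B, N3 carries a methyl group and C6 is a methylene end. The product is a five-membered ring of C2, N7, N5, N3 and C6, in which C2-N7 drops to a single bond and C6-N3 drops to a single bond. The bond N7-N5 is drawn double on both sides of the arrow.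

The drawing leaves several questions open. How long are the two new bonds at the saddle point, and how far has each come? Which pairing of frontier orbitals lies closer in energy? What does it cost to bring each partner into shape, and how high is the barrier?

The optimised saddle point, with a single imaginary frequency of 488i cm-1, has C2-C6 at 2.07 Å and N5-N3 at 2.07 Å at the transition state. There the reacting atoms form a ring of five atoms, and the arrangement is s-cis: the oxygen of the carbonyl group lies on the same side of its bond to C2 as the double bond C2-N7. The finished ring has a C2-C6 distance of 1.53 Å at the product end of the path and an N5-N3 distance of 1.35 Å.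

How far has the bonding itself travelled? Charges are IAO charges and bond orders are Wiberg bond orders in the IAO basis, at B3LYP-D3(BJ)/def2-SVP. C2-C6 has made 47% of its change in bond order at the transition state, and N5-N3 has made 32% of its change in bond order. The two forming bonds have made 39% of their change in bond order on average. For the bonds already present in the partners, the saddle point has a bond order of 1.14 for C2-N7, a bond order of 1.50 for C6-N3 and a bond order of 2.32 for N7-N5. The transition state is early, and the path has a single stage.

Turning to the orbitals of the two partners, the gap from the HOMO of partner A to the LUMO of partner B at B3LYP-D3(BJ)/def2-SVP, 6.5 eV, is larger than the gap from the HOMO of partner B to the LUMO of partner A at B3LYP-D3(BJ)/def2-SVP, 4.9 eV.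

For the energies, energies are given in electronic energy at ωB97M-V/def2-TZVP//B3LYP-D3(BJ)/def2-SVP in the gas phase, unless something else is named, and a barrier is counted from the complex of the two partners. Bending the two partners into their saddle-point shapes carries a price, and the electronic distortion energy of partner B at B3LYP-D3(BJ)/def2-SVP in the gas phase, 10.0 kcal/mol, is smaller than that of partner A, 28.9 kcal/mol. Brought into contact in those shapes, the two partners show an electronic interaction energy of -19.0 kcal/mol between the two distorted partners at the transition state at B3LYP-D3(BJ)/def2-SVP in the gas phase.

How high, then, is the barrier? The barrier in electronic energy above the complex of the two partners in the gas phase, always with the saddle point and the minima on both sides as optimised at B3LYP-D3(BJ)/def2-SVP, comes to 26.5 kcal/mol at B3LYP-D3(BJ)/def2-SVP, 26.2 kcal/mol at M06-2X/6-31G(d), 24.6 kcal/mol at PBE0-D3(BJ)/def2-TZVP, 29.2 kcal/mol at ωB97X-D/def2-TZVP and 28.0 kcal/mol at ωB97M-V/def2-TZVP. And where does the step end? The path closes with a reaction energy in electronic energy between the minima at the two ends of the path at ωB97M-V/def2-TZVP//B3LYP-D3(BJ)/def2-SVP in the gas phase that comes to -19.4 kcal/mol.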